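Bonds to make, bonds to give up: you read both off the drawing, `C=[C:8]=[O:3].C[C:4](Cl)=[C:7]=O>>C=[C:8]1[O:3][C:7](=O)[C@:4]1(C)Cl`. As drawn, from left to right, this step is a [2+2] cycloaddition of two ketenes to a 4-alkylidene beta-lactone (the diketene type). What stands on the left? Two ketenes. `C=[C:8]=[O:3]` is the unsubstituted parent, with a methylene end on C8 and O3 as its oxygen. `C[C:4](Cl)=[C:7]=O` is its substituted partner: C4 carries a methyl group and a chlorine, and C7 is the central ketene carbon. What stands on the right? One molecule, `C=[C:8]1[O:3][C:7](=O)[C@:4]1(C)Cl`, with a four-membered ring. Which bonds are new there? C4-C8 forms, joining a carbon of one ketene to a carbon of the other, and C7-O3 forms, joining the central carbon of the substituted ketene to the oxygen of the parent. And which bonds are gone? Nothing breaks outright. C4-C7 drops to a single bond, and C8-O3 drops to a single bond. What becomes of C4? It is drawn in the product as a stereocentre, with a single configuration given.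

A single level serves throughout, B3LYP-D3(BJ)/def2-SVP in the gas phase, for geometries and harmonic frequencies too; in this class two molecules become one; each reaction energy is the difference between the separate, relaxed molecules of the two sides: what the product side has, less what the reactant side has; 298.15 K, every species an ideal gas at 1 atm. This step has an electronic reaction energy of -32.4 kcal/mol; in free energy it stands at -15.3 kcal/mol: a correction of +17.1 kcal/mol. +13.9 kcal/mol is the entropy term by itself: two freely moving molecules have become one, which trades translation and rotation for vibration; zero-point energy and thermal enthalpy make up the other +3.2 kcal/mol of the correction. Leaving the class aside and counting all 22,021 computed steps in which two molecules become one, none larger than 28 non-hydrogen atoms, the corrections have their median at +18.1 kcal/mol; +16.1 kcal/mol to +19.7 kcal/mol holds four in five; for a similar step of a class not counted here: add 18.1 kcal/mol to its electronic reaction energy; margin 2.0 kcal/mol. The margin is too narrow for some kinds of joining, though, whose correction is only about 15 kcal/mol. In this one class 134 steps are counted: median correction +17.4 kcal/mol, four fifths of them between +16.9 kcal/mol and +18.1 kcal/mol; the step told here stands inside that range. With the class known, add 17.4 kcal/mol to a further step's electronic reaction energy to get the one in free energy, with a margin of 0.7 kcal/mol (how far that range reaches from its median); such a margin covers the correction alone and says nothing of how accurate either reaction energy is. The coarser rule, worked on this step, gives -14.3 kcal/mol where the calculation has -15.3 kcal/mol: 1.0 kcal/mol apart, inside the coarser rule's margin of 2.0 kcal/mol. The class's rule yields -32.4 kcal/mol plus 17.4 kcal/mol, that is -15.0 kcal/mol, and leaves 0.3 kcal/mol to the computed -15.3 kcal/mol: inside the class's margin of 0.7 kcal/mol; of the two the class's rule lands nearer.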